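Both paths begin from the same two molecules. One is the dipole `[CH:8]#[N+:9][S-:7]`, a chain of three atoms with C8 at one end, S7 at the other and N9 in the middle, drawn with a formal plus on N9 and a formal minus on S7. The other is the partner `C[N:5]=[CH2:4]`, whose double bond joins the methylene carbon C4 to N5, with the methyl group on N5. On either path the two ends of the dipole attach to the two atoms of that double bond, and both new bonds form in the same step. Each product as drawn is a five-membered ring, neutral, with the methyl group still on its nitrogen. C8-N9, drawn triple in the dipole, is drawn double in each ring, and the partner's double bond drops to a single bond. N9 keeps its place between C8 and S7 throughout.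

The fork lies in which end of the dipole meets which atom of the partner. One way of joining them is drawn as `[CH:8]#[N+:9][S-:7].C[N:5]=[CH2:4]>>C[N:5]1[S:7][N:9]=[CH:8][CH2:4]1`: C8-C4 forms, S7-N5 forms, and the ring `C[N:5]1[CH2:4][CH:8]=[N:9][S:7]1` results, with S7 between N5 and N9 and with C8 between N9 and C4.

The carbon to dipole carbon path: this way round is one of two ways in which these two partners could add; calculation alone does not settle which way such partners take in an experiment.

The opposite pairing, the carbon to dipole sulfur path, is drawn as `[CH:8]#[N+:9][S-:7].C[N:5]=[CH2:4]>>C[N:5]1[CH:8]=[N:9][S:7][CH2:4]1`. Here C8-N5 forms, S7-C4 forms, and the ring is `C[N:5]1[CH:8]=[N:9][S:7][CH2:4]1`, with C8 between N9 and N5 and with S7 between N9 and C4. The two rings hold the same atoms in different order, and each of the four new bonds belongs to one path alone.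

Three questions are open. How far have the new bonds come at each transition state? How high is each barrier? And how is charge shared out over the reacting atoms at each of these two structures?

The bond orders are of Wiberg's kind, in the IAO basis and the charges are IAO charges, at B3LYP-D3(BJ)/def2-SVP. Take the pairing of C8 with C4 and of S7 with N5. C8-C4 stands at 37% of its change in bond order at the transition state of the carbon to dipole carbon path, and S7-N5 stands at 28% of its change in bond order. Now take the opposite pairing. C8-N5 stands at 26% of its change in bond order at the transition state of the carbon to dipole sulfur path, and S7-C4 stands at 18% of its change in bond order. Where do these two structures stand along their paths? The transition state is early in both paths.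

The barriers come next, and both are counted from one common starting point. Energies are given in electronic energy at ωB97M-V/def2-TZVP//B3LYP-D3(BJ)/def2-SVP in the gas phase, unless something else is named, and a barrier is counted from the separated molecules. Setting the two paths side by side, going from the carbon to dipole sulfur path to the carbon to dipole carbon path raises the barrier in electronic energy above the separated molecules at ωB97M-V/def2-TZVP//B3LYP-D3(BJ)/def2-SVP in the gas phase by 11.7 kcal/mol, from 4.0 kcal/mol to 15.7 kcal/mol. The carbon to dipole sulfur path is favoured over the carbon to dipole carbon path, of the paths computed. The same structures also carry energies at the level used for their geometries. The barrier in electronic energy above the separated molecules at B3LYP-D3(BJ)/def2-SVP in the gas phase on the carbon to dipole carbon path, 10.0 kcal/mol, is higher than that on the carbon to dipole sulfur path, 0.2 kcal/mol.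

The two rings can be set beside each other as well. The reaction energy in electronic energy between the separate, relaxed molecules of the two sides at ωB97M-V/def2-TZVP//B3LYP-D3(BJ)/def2-SVP in the gas phase on the carbon to dipole sulfur path, -51.5 kcal/mol, is lower than that on the carbon to dipole carbon path, -40.8 kcal/mol.

The charges at the two transition states remain, beginning at the sulfur end of the dipole. The charge on S7 at the transition state of the carbon to dipole sulfur path, -0.09 e, is more negative than that at the transition state of the carbon to dipole carbon path, 0.12 e. On the carbon to dipole sulfur path, the partner's two atoms carry a charge of -0.22 e on N5 at the transition state of the carbon to dipole sulfur path and a charge of -0.11 e on C4. On the carbon to dipole carbon path, these two atoms carry a charge of -0.26 e on N5 at the transition state of the carbon to dipole carbon path and a charge of -0.15 e on C4. The carbon end of the dipole is the atom left to look at. The charge on C8 at the transition state of the carbon to dipole carbon path, -0.07 e, is more negative than that at the transition state of the carbon to dipole sulfur path, -0.01 e.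

Does the charge on C8 at the transition state go along with the barrier in this pair?

In this pair the lower barrier in electronic energy above the separated molecules at ωB97M-V/def2-TZVP//B3LYP-D3(BJ)/def2-SVP in the gas phase goes with the less negative charge on C8 at the transition state.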